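What barrier does the calculation give for the step `CC(C)/[CH:6]=[S+:1]/[O-:8].C[C:2](C)=[CH:4]C(F)F>>CC(C)[C@H:6]1[S:1][O:8][C:2](C)(C)[C@H:4]1C(F)F`, and how far does that barrier differ between the settings of the calculation?

Start with the groups on the reacting atoms. In `CC(C)/[CH:6]=[S+:1]/[O-:8]`, C6 carries an isopropyl group and one hydrogen and is double-bonded to S1. S1 bears the formal positive charge and is singly bonded to O8, which bears the formal negative charge, so this reactant offers a chain of three atoms with C6 and O8 as its ends. In the other reactant, `C[C:2](C)=[CH:4]C(F)F`, a double bond joins C2 and C4. C2 carries two methyl groups, and C4 carries one hydrogen and a difluoromethyl group.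

Now compare the product, `CC(C)[C@H:6]1[S:1][O:8][C:2](C)(C)[C@H:4]1C(F)F`. C6 is bonded to C4, and O8 is bonded to C2, so each end of the chain has met one end of the double bond. Reading round the product gives C6, S1, O8, C2, C4 and back to C6: a five-membered ring of three carbons, one sulfur and one oxygen. The isopropyl group remains on C6, the difluoromethyl group remains on C4, and the two methyl groups remain on C2, which bears no hydrogen. C6 and C4 are neighbours in the ring, each with one hydrogen, and the product is drawn with a defined configuration at both. The formal charges of S1 and O8 are absent from the product as drawn. Two bonds form, C6-C4 and O8-C2. At the transition state of this step the reacting atoms form a ring of five atoms, and its shape is endo. What remains is the height of that saddle point.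

Energies are electronic, at B3LYP-D3(BJ)/def2-SVP; the barrier is counted from the complex of the two partners; each number in a solvent rests on single points at the gas-phase geometries and is set against the gas phase; 0.5 kcal/mol or less counts as about the same. For this ring closure the calculation arrives at a barrier of 15.2 kcal/mol in the gas phase. For acetonitrile, the conductor-like model raises the barrier by 0.8 kcal/mol; SMD raises it by 0.6 kcal/mol. For toluene, the conductor-like model raises the barrier by 0.5 kcal/mol; SMD raises it by 0.4 kcal/mol: both count as about the same as in the gas phase. Between the two solvents in the conductor-like model the barrier differs by 0.3 kcal/mol, which counts as about the same. The charges are IAO charges. The labelled atoms are C6, S1, O8, C2 and C4 as drawn in the reaction: C6-C4 and O8-C2 form, C6-S1 drops to a single bond, C4-C2 drops to a single bond, and S1-O8 is drawn single on both sides. Signs aside, the labelled atoms bear 0.31 e less charge at the transition state than at the reactant end of the path. Of every 100 steps computed alike whose labelled atoms bear over 0.10 e less charge, signs aside, at the transition state, acetonitrile in the conductor-like model lowers the barrier in 30, leaves it about the same in 35 and raises it in 35: this step is one of the 35 with the higher barrier; in SMD acetonitrile raises this step's barrier. The def2-SVP basis is too small for the bonds of oxidised sulfur. With the geometries unchanged, a better level, ωB97M-V/def2-TZVP, gives this step a gas-phase barrier of 22.7 kcal/mol.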